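`C=CC[N:5]=[N+:4]=[N-:2].COB(OC)[C:7]#[CH:3]`

Two bonds have to be made: N5-C3 forms and N2-C7 forms. No bond of the drawn structures is broken outright. The partners are the allyl azide `C=CC[N:5]=[N+:4]=[N-:2]` and the ethynyl boronate `COB(OC)[C:7]#[CH:3]`. In the azide, N5 carries the allyl group, N4 is the central nitrogen with the formal positive charge, and N2 is the terminal nitrogen with the formal negative charge. In the alkyne, C3 is the terminal carbon bearing hydrogen, and C7 is the carbon bonded to boron, which in turn holds two methoxy groups. Joining N5 to C3 and N2 to C7 links the three nitrogen atoms and the two alkyne carbons, so a ring closes, and the product `C=CC[n:5]1[n:4][n:2][c:7](B(OC)OC)[cH:3]1` is a triazole with the allyl group on N5 and the boron substituent on C7. The triple bond C3-C7 gives up its triple character as it becomes part of that ring. At the transition state the reacting atoms form a ring of five atoms.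

The structures leave several questions open. How many stages does the path have? Where on the path does the transition state lie, and how long are the two new bonds there? How high is the barrier? Where do the atoms stand at the product end?

Some conventions come in at this point. Throughout, by bond order is meant the Wiberg bond order in the IAO basis, by charge the IAO charge. As for the energies, barriers are counted from the complex of the two partners; unless something else is named they are given in electronic energy, in the gas phase, at B3LYP-D3(BJ)/def2-SVP.

On the number of stages, the reaction path shows that the path has a single stage. The place to look at along it is the top of the energy profile, and the things to read there are the two nitrogen-carbon distances across the gap between the partners, with their bond orders. In the calculation, 31% into the stretch of the path in which the bonds change, the electronic energy at B3LYP-D3(BJ)/def2-SVP in the gas phase stands at 16.9 kcal/mol above the complex of the two partners; N5-C3 is 2.05 Å long (bond order 0.35), N2-C7 is 2.32 Å long (0.26). This point is the saddle point itself: the transition state lies at 31% of the stretch of the path in which the bonds change, and judged by how far the bond changes have come, the transition state is early. The climb from the reactant side comes out as a 16.9 kcal/mol barrier in electronic energy above the complex of the two partners at B3LYP-D3(BJ)/def2-SVP in the gas phase. A single-point energy on the same geometries with the second functional yields a 21.1 kcal/mol barrier in electronic energy above the complex of the two partners at ωB97M-V/def2-TZVP//B3LYP-D3(BJ)/def2-SVP in the gas phase.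

Beyond the saddle point, how far along the path does each new bond reach the midpoint of its change? For the bond to the terminal alkyne carbon, N5-C3 is half changed at 50% of the stretch of the path in which the bonds change. For the bond to the boron-bearing carbon, N2-C7 is half changed at 59% of that stretch.

What remains is the product end of the path, where the two contacts have become ring bonds of the triazole. The quantities to read are again the two lengths, the two bond orders and the energy relative to the starting complex. At that end, 99% into the stretch of the path in which the bonds change, the electronic energy at B3LYP-D3(BJ)/def2-SVP in the gas phase stands at 50.6 kcal/mol below the complex of the two partners; N5-C3 is 1.39 Å long (bond order 1.22), N2-C7 is 1.43 Å long (1.24).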